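I take the drawing as it stands: `CCC(=O)[C:7]1=[C:2](C)[CH2:8][S@:9](=O)[O:6][CH2:5]1>>CCC(=O)[C:7]([C:2](C)=[CH2:8])=[CH2:5].O=[S:9]=[O:6]`. C7 carries the propanoyl group and C2 carries a methyl group. These two carbons share the ring double bond. C8 is a ring methylene bonded to S9, and C5 is a ring methylene bonded to O6. S9 also holds a second oxygen outside the ring. The reactant is a six-membered ring of four carbons, one sulfur and one oxygen. On the right, C7 still carries the propanoyl group and C2 still carries the methyl group. C8-S9 breaks and C5-O6 breaks. C8-C2 rises to a double bond, C7-C5 rises to a double bond, and C2-C7 drops to a single bond. O6-S9 rises to a double bond.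

As drawn, from left to right, this step is a retro-hetero-Diels-Alder loss of sulfur dioxide from a sultine to a diene.

How high is the barrier of this step? What happens to that number when the kind of energy changes? From where is it counted? Where does the step lead?

I need an energy now. The level is ωB97M-V/def2-TZVP//B3LYP-D3(BJ)/def2-SVP in the gas phase, the energies are given in electronic energy and a barrier is counted from the reactant at its lowest located minimum, unless something else is named. The transition state computed for this step is the exo one; the endo one lies lower in energy. I start from a 24.6 kcal/mol barrier at ωB97M-V/def2-TZVP//B3LYP-D3(BJ)/def2-SVP in the gas phase, in electronic energy, above the reactant at its lowest located minimum.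

Now I go through the kinds of energy, one at a time. Next on my list comes a 23.1 kcal/mol barrier at ωB97M-V/def2-TZVP//B3LYP-D3(BJ)/def2-SVP in the gas phase, in electronic energy with zero-point energy, above the reactant at its lowest located minimum. Then comes a 23.2 kcal/mol barrier at ωB97M-V/def2-TZVP//B3LYP-D3(BJ)/def2-SVP in the gas phase, in enthalpy, above the reactant at its lowest located minimum.

Free energy is the next stop. The free energy of activation is the difference in Gibbs free energy between the transition state and the reactant, the quantity that enters the rate of a step. For this saddle point I write down a 23.4 kcal/mol barrier at ωB97M-V/def2-TZVP//B3LYP-D3(BJ)/def2-SVP in the gas phase, in free energy (harmonic, 1 atm), above the reactant at its lowest located minimum. One shift belongs here too: the barrier, counted from the reactant at its lowest located minimum, falls by 1.2 kcal/mol when free energy (harmonic, 1 atm) takes the place of electronic energy at B3LYP-D3(BJ)/def2-SVP in the gas phase.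

Now the low modes. I note a 23.1 kcal/mol barrier at ωB97M-V/def2-TZVP//B3LYP-D3(BJ)/def2-SVP in the gas phase, in free energy (low modes after Grimme, 1 atm), above the reactant at its lowest located minimum.

The standard state comes next. I note a 23.4 kcal/mol barrier at ωB97M-V/def2-TZVP//B3LYP-D3(BJ)/def2-SVP in the gas phase, in free energy (harmonic, 1 M), above the reactant at its lowest located minimum. Beside it I place a 23.1 kcal/mol barrier at ωB97M-V/def2-TZVP//B3LYP-D3(BJ)/def2-SVP in the gas phase, in free energy (low modes after Grimme, 1 M), above the reactant at its lowest located minimum.

From where do I count? Up to here every barrier has used the one zero I named at the start. The path also has a minimum at its reactant end. That minimum is a zero of its own. The step has a 23.3 kcal/mol barrier at ωB97M-V/def2-TZVP//B3LYP-D3(BJ)/def2-SVP in the gas phase, in electronic energy, above the minimum at the reactant end of the path.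

Where does the step lead? I turn to the two ends of the path.

The step has a reaction energy of 7.2 kcal/mol at B3LYP-D3(BJ)/def2-SVP in the gas phase, in electronic energy, between the minima at the two ends of the path.

The step also has a reaction energy of 4.1 kcal/mol at ωB97M-V/def2-TZVP//B3LYP-D3(BJ)/def2-SVP in the gas phase, in electronic energy, between the minima at the two ends of the path.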